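`COC(=O)Oc1ccc(/[N:5]=[CH:4]/[C:9](C)=[N+:3]=[N-:7])cc1`

What do the atoms of this open-chain diazo compound do when it becomes a ring?

Start with the groups on the atoms that react: a benzene ring sits on N5, one hydrogen on C4 and a methyl group on C9, as the reaction shows when it is drawn out: `COC(=O)Oc1ccc(/[N:5]=[CH:4]/[C:9](C)=[N+:3]=[N-:7])cc1>>COC(=O)Oc1ccc(-[n:5]2[cH:4][c:9](C)[n:3][n:7]2)cc1`. As drawn, from left to right, this step is a ring closure of an alpha-diazoimine to a 1,2,3-triazole.

On the left stands one open-chain molecule. Its imine nitrogen N5 is double-bonded to C4, C4 is singly bonded to C9, and C9 carries the diazo unit, with N3 bonded to C9 and N7 at the free end. The formal charges of the diazo unit are plus on N3 and minus on N7. The benzene ring on N5 carries a methoxycarbonyloxy group at the position para to N5. Read along the connections, N5, C4, C9, N3 and N7 make a chain of five atoms, and its two ends are N5 and N7.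

On the right stands one neutral molecule, built on a five-membered ring of three nitrogens and two carbons. The new bond is N5-N7, which joins the two ends of the chain and closes the ring. Nothing breaks in the drawing: no pair of atoms bonded on the left is unbonded on the right. With the double bonds of the ring written out, N5-C4 and C9-N3 drop to single bonds and C4-C9 rises to a double bond. The formal charges on N3 and N7 are gone on the right. N5 now has three neighbours, namely C4, N7 and a carbon of the benzene ring, and N7 has two, N3 and N5.

A reaction energy is the difference between the minima at the two ends of the path; only the level of the energy changes: the geometries are those of B3LYP-D3(BJ)/def2-SVP; the energies are electronic, in the gas phase. The reaction energy of this step is -21.0 kcal/mol at B3LYP-D3(BJ)/def2-SVP, -26.2 kcal/mol at ωB97M-V/def2-TZVP; that is a shift of -5.2 kcal/mol. Over 38 counted steps of this class, the median shift is -5.1 kcal/mol and eight of ten fall between -5.4 kcal/mol and -4.7 kcal/mol; among those counted, this step lies inside that span. For a further step of this class, its reaction energy at B3LYP-D3(BJ)/def2-SVP less 5.1 kcal/mol stands for the one at ωB97M-V/def2-TZVP, with a margin of 0.4 kcal/mol, as far as that span reaches from the median; such a margin covers the move from one level to the other and says nothing of the error left at the second. Applied to this step, the rule turns -21.0 kcal/mol into -26.1 kcal/mol (less 5.1 kcal/mol); at ωB97M-V/def2-TZVP the calculation gives -26.2 kcal/mol; the difference, 0.1 kcal/mol, is inside the margin.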